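The forecaster thought at once of a ring closure in which a four-carbon chain with two double bonds takes up a two-carbon alkene across its ends. As drawn, `FC(F)(F)/[CH:9]=[CH:5]/[CH:8]=[CH2:6].[CH2:7]=[CH2:1]>>FC(F)(F)[C@H:9]1[CH:5]=[CH:8][CH2:6][CH2:7][CH2:1]1` makes a six-membered carbocycle. C6-C7 forms and C9-C1 forms, and the trifluoromethyl group stays on C9. To name the two molecules: partner A is `[CH2:6]=[CH:8]/[CH:5]=[CH:9]/C(F)(F)F`, which bears C5, C6, C8 and C9, and partner B is `[CH2:7]=[CH2:1]`, which bears C1 and C7.

How high would the climb be? The forecaster reasoned that the two-carbon alkene carries no group that would help it along. It reasoned that the trifluoromethyl group would pull the frontier orbitals of the other molecule down without pairing them usefully with the alkene. The barrier was therefore expected to lie close to that of the unsubstituted parent reaction, and the forecaster expected a further penalty from joining two free molecules into one.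

How long would the two new bonds be at the saddle point? The forecaster argued that the two chain ends should differ, since one bears the trifluoromethyl group and the other is a plain methylene end. It expected the bond at the methylene end to be the shorter one and the bond at the substituted end the longer one. The difference was expected to stay small, because the forecaster judged the alkene symmetric and the bias only inductive.

Where along the way would the saddle point lie? The forecaster thought the reaction should release free energy, though not strongly. It pictured a geometry midway between open chain and closed ring, so it guessed a central transition state.

Now the geometry of the optimised saddle point, whose reacting atoms form a ring of six. At the methylene end the calculation finds C6-C7 at 2.25 Å at the transition state. On this distance, the forecast of 2.22 Å for C6-C7 is 0.03 Å shorter than the calculated value and counts as a hit.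

The other new bond ends on the carbon with the trifluoromethyl group. The same structure has C9-C1 at 2.30 Å. The forecast of 2.32 Å for C9-C1 is 0.02 Å longer than the calculated value and counts as a hit.

What does the motion across the saddle point look like? The structure carries a single imaginary frequency of 485i cm-1, and of the stretching of the two forming bonds in the imaginary mode, C6-C7 makes up 59%.

The question of height needs a convention for the energies: the level is ωB97M-V/def2-TZVP//B3LYP-D3(BJ)/def2-SVP in the gas phase and the energies are given in free energy (harmonic, 1 atm), unless something else is named; a barrier is counted from the separated molecules. Bending the two molecules into shape has a price, and the electronic distortion energy of partner B at B3LYP-D3(BJ)/def2-SVP in the gas phase, 7.0 kcal/mol, is smaller than that of partner A, 19.3 kcal/mol. Against that cost stands an electronic interaction energy of -12.0 kcal/mol between the two distorted partners at the transition state at B3LYP-D3(BJ)/def2-SVP in the gas phase. The climb itself comes out as a barrier of 34.6 kcal/mol in free energy (harmonic, 1 atm) above the separated molecules at ωB97M-V/def2-TZVP//B3LYP-D3(BJ)/def2-SVP in the gas phase. As to the height, the blind forecast of 37.0 kcal/mol for the barrier in free energy (harmonic, 1 atm) above the separated molecules at ωB97M-V/def2-TZVP//B3LYP-D3(BJ)/def2-SVP in the gas phase lies 2.4 kcal/mol over the calculated value.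

What lies on the other side? The ring closure ends with a reaction energy of -31.3 kcal/mol in free energy (harmonic, 1 atm) between the separate, relaxed molecules of the two sides at ωB97M-V/def2-TZVP//B3LYP-D3(BJ)/def2-SVP in the gas phase. At this level, the reaction releases more free energy than the forecaster expected.

The remaining question is how far the bonding has come at the saddle point, and it needs a definition: bond orders are Wiberg bond orders in the IAO basis and charges are IAO charges, at B3LYP-D3(BJ)/def2-SVP. For the two new bonds, the bond order of C6-C7 at the transition state, 0.36, and that of C9-C1, 0.33, are about the same. Counted as progress, on average the two forming bonds stand at 34% of their change in bond order at the transition state. Regarding the place of the saddle point on the way, the blind forecast that the transition state would be central does not hold: this is an early transition state.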